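`FC(F)(F)/[CH:9]=[CH:6]/[CH:2]=[CH2:3].CO/[CH:1]=[CH:7]/C#N`

The ring of six reacting atoms in which the bonds change runs C3, C2, C6, C9, C1, C7 and back to C3, in the reaction `FC(F)(F)/[CH:9]=[CH:6]/[CH:2]=[CH2:3].CO/[CH:1]=[CH:7]/C#N>>CO[C@H:1]1[C@H:9](C(F)(F)F)[CH:6]=[CH:2][CH2:3][C@@H:7]1C#N`. Four of these atoms are the carbon chain of an open-chain diene. C3 is its terminal methylene carbon, doubly bonded to C2; C6 is doubly bonded to C9, and a single bond joins C2 and C6. C9 carries a trifluoromethyl group and one hydrogen. The remaining two atoms, C1 and C7, are the doubly bonded carbons of the dienophile, an alkene with a methoxy group on C1 and a cyano group on C7, trans across the double bond. The path taken here is the endo one, with the cyano group as the reference group. C3-C7 forms between the methylene end of the diene and the cyano-bearing carbon, and C9-C1 forms between the trifluoromethyl-bearing end and the methoxy-bearing carbon. C3-C2 drops to a single bond, C6-C9 drops to a single bond and C7-C1 drops to a single bond, while C2-C6 rises to a double bond. The product has a new six-membered carbon ring, in which C3 is a methylene carbon and C9, C1 and C7 are three neighbouring saturated carbons, each bearing one hydrogen and its group. Of this reaction's class 38 reactions are computed by us and summarised on a card (the numbers of one class's reactions, counted together); each is, as drawn, a Diels-Alder reaction; all of them pair a 1-substituted open-chain diene with an (E)-1,2-disubstituted alkene; for each the path counted is the one that puts the dienophile's carbonyl, cyano or nitro group on its double bond endo (under the diene, towards its two inner carbons) and places the carbon that bears it 1,3 to the diene's substituted carbon on the new ring; they have 12 to 16 non-hydrogen atoms in all. A barrier counts from the separated molecules; all energies are electronic, at ωB97M-V/def2-TZVP//B3LYP-D3(BJ)/def2-SVP in the gas phase. Eight of ten barriers of the card lie between 15.3 kcal/mol and 22.7 kcal/mol; the median is 18.3 kcal/mol. On its own members, one left out at a time, the card's estimate errs by 2.2 kcal/mol on the mean and stays within two kcal/mol for 53% of them. Without this reaction in the count the card's median, its estimate, is 18.3 kcal/mol. For this reaction the calculation gives a barrier of 24.8 kcal/mol. Against the card's middle eight tenths this barrier lies over the span's upper end. The estimate missed by 6.5 kcal/mol, too low; that is larger than the card's mean error of 2.2 kcal/mol. Of the two forming bonds the card counts, in each reaction, the shorter and the longer; at the saddle point, in eight of ten of the card's reactions the shorter forming bond (C3-C7 here) measures between 2.13 Å and 2.23 Å; the card's estimate is 2.20 Å, the calculated length 2.09 Å; in eight of ten of the card's reactions the longer forming bond (C9-C1 here) measures between 2.23 Å and 2.36 Å; the card's estimate is 2.30 Å, the calculated length 2.36 Å.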